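`N#Cc1cccc([C:3]#[N+:9][O-:4])c1.CO[C:1]#[C:6]C`

What happens to the barrier of this ring closure between a nitrile oxide and an alkyne when the group on C1 is changed, and what else changes along with it?

Let us start with the drawings, and with what sits on the reacting atoms. The nitrile oxide is the same in all four members: `N#Cc1cccc([C:3]#[N+:9][O-:4])c1`. Its carbon C3 carries an aryl ring, and a cyano group stands on that ring, meta to the ring carbon that bears C3. C3 is joined to N9 by a triple bond, and N9 is joined to O4. As drawn, N9 has a positive formal charge and O4 a negative one.

The alkyne partner is where the members differ. Here are all four: `C[C:6]#[C:1]OC`, `C[C:6]#[C:1]Br`, `C[C:6]#[C:1]CO` and `C[C:6]#[C:1]SC`. Keep its two carbons apart in your mind. C6 carries a methyl group in every member, and C1 carries the group that varies. That group therefore stands directly on a reacting atom, right where a new bond must form.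

We can sort the four groups by what touches C1. The methoxy and methylthio groups both reach C1 through a single atom that bears a methyl group, oxygen in one and sulfur in the other. The bromo group is one atom on C1, with nothing beyond it. The hydroxymethyl group reaches C1 through a methylene carbon, and its oxygen sits on that methylene carbon, one bond away from the atom that touches C1.

For the methoxy member, the whole change is drawn like this: `N#Cc1cccc([C:3]#[N+:9][O-:4])c1.CO[C:1]#[C:6]C>>CO[c:1]1[c:3](-c2cccc(C#N)c2)[n:9][o:4][c:6]1C`. Two bonds form in the same step, C3-C1 and O4-C6. The reacting atoms C1, C3, N9, O4 and C6 make a ring of five atoms at the transition state. The other three members are drawn the same way. In each product, the aryl ring stands on C3, the varied group on C1 and the methyl group on C6. The pairs that were triple-bonded in the reactants, C3 with N9 and C1 with C6, are drawn as ring bonds in the product.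

Before any energies, let me give you the forecast that was made from the structures alone. The forecaster reasoned that the cyano group would leave the dipole electron-poor at C3. The forecaster reasoned that C1 should then be the more nucleophilic of the two alkyne carbons. The forecaster expected that the methoxy oxygen on C1 would build up charge on the remote C6, and that this mismatched pairing would carry the highest barrier. The forecaster judged that the methylthio group would donate much less and would pay a milder penalty. The forecaster thought that the hydroxymethyl group would act as an essentially alkyl substituent near an unperturbed baseline. The forecaster reasoned that the bromo group would push no density away from C1, and that the regiochemistry would then have no fight with the electronics. The forecaster expected that the barriers would rise in the order bromo, methylthio, hydroxymethyl, methoxy.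

Now we leave the drawings and turn to the calculation, and you will want to know how high each climb is.

What follows is electronic energy at ωB97M-V/def2-TZVP on geometries from B3LYP-D3(BJ)/def2-SVP in the gas phase, with each barrier counted from the separated molecules, wherever nothing else is named.

The blind forecast that the barriers would rise in the order the bromo member, the methylthio member, the hydroxymethyl member and the methoxy member does not hold: in rising order of the barrier in electronic energy above the separated molecules at ωB97M-V/def2-TZVP//B3LYP-D3(BJ)/def2-SVP in the gas phase: the methylthio member, 13.6 kcal/mol, and the hydroxymethyl member, 13.8 kcal/mol, about the same; the methoxy member, 15.0 kcal/mol, and the bromo member, 15.1 kcal/mol, about the same.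

Across the four alkynes, the calculation finds a range of 1.5 kcal/mol between the lowest and the highest value of the barrier in electronic energy above the separated molecules at ωB97M-V/def2-TZVP//B3LYP-D3(BJ)/def2-SVP in the gas phase in the series. Its companion figure is a range of 3.2 kcal/mol between the lowest and the highest value of the barrier in electronic energy above the separated molecules at B3LYP-D3(BJ)/def2-SVP in the gas phase in the series.

Next, what does the top of the climb look like, and how far have the new bonds come there?

By bond order is meant the Wiberg bond order in the IAO basis, at B3LYP-D3(BJ)/def2-SVP.

The optimised saddle point of the methoxy member has lengths of 2.25 Å for C3-C1 and 2.38 Å for O4-C6 at the transition state of the methoxy member. Beside it stand lengths of 2.28 Å for C3-C1 and 2.32 Å for O4-C6 at the transition state of the bromo member, lengths of 2.28 Å for C3-C1 and 2.29 Å for O4-C6 at the transition state of the hydroxymethyl member and lengths of 2.28 Å for C3-C1 and 2.29 Å for O4-C6 at the transition state of the methylthio member.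

Now the bond orders, one member at a time. C3-C1 has covered 21% of the way to its product bond order at the transition state of the methoxy member, and O4-C6 has covered 16% of the way to its product bond order. Next, C3-C1 has covered 20% of the way to its product bond order at the transition state of the bromo member, and O4-C6 has covered 17% of the way to its product bond order. Then C3-C1 has covered 22% of the way to its product bond order at the transition state of the hydroxymethyl member, and O4-C6 has covered 17% of the way to its product bond order. And then C3-C1 has covered 21% of the way to its product bond order at the transition state of the methylthio member, and O4-C6 has covered 17% of the way to its product bond order. The transition state is early in all four members.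

One quantity remains to ask about, and that is the energy of the whole change from the two reactants to the finished ring.

Now the reaction energies. In rising order of the reaction energy in electronic energy between the separate, relaxed molecules of the two sides at ωB97M-V/def2-TZVP//B3LYP-D3(BJ)/def2-SVP in the gas phase: the methoxy member, -90.8 kcal/mol; the bromo member, -88.9 kcal/mol; the hydroxymethyl member, -87.4 kcal/mol, and the methylthio member, -86.5 kcal/mol, about the same.

Does the reaction energy go along with the barrier here?

Among the four members, in every pair that differs in both, the lower barrier in electronic energy above the separated molecules at ωB97M-V/def2-TZVP//B3LYP-D3(BJ)/def2-SVP in the gas phase goes with the higher reaction energy between the separate, relaxed molecules of the two sides.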